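The forecaster pictured the end carbon of the isocyanide as a carbene-like atom on seeing `C[N+:11]#[C-:4].CO[c:6]1[n:2][n:5][c:10](OC)[n:3][n:9]1>>CO[C@:6]12/[C:4](=[N:11]\C)[C@:10](OC)([N:5]=[N:2]1)[N:3]=[N:9]2`. The step drawn here, read from left to right, is a [4+1] cycloaddition of an isocyanide to a 1,2,4,5-tetrazine. Partner A is `[C-:4]#[N+:11]C`, which bears C4 and N11, and partner B is `CO[c:6]1[n:2][n:5][c:10](OC)[n:3][n:9]1`, which bears N2, N3, N5, C6, N9 and C10.

In partner A, C4 is the end carbon, bound to N11, and N11 carries the methyl group. In partner B the six-membered ring holds four nitrogens and two carbons, C6 and C10, which stand across the ring from each other, and each of those carbons bears a methoxy group. The drawing has two bonds forming, C4-C6 and C4-C10. In the product C4 bridges C6 and C10 and keeps a double bond to N11, N2 is double-bonded to N5, and N3 is double-bonded to N9.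

The forecaster reasoned that C4 would reach both ring carbons in a single move. The forecaster expected electrons to pass from the lone pair on C4 into the low empty orbital of the ring. It reasoned that the methoxy groups on C6 and C10 would push electrons into those carbons and raise that empty orbital. Such a push should slow the addition. The forecaster thought that the loss of the ring's special electronic stability would add to the cost. It thought that bending the isocyanide would cost energy as well. The forecaster argued that the new carbon-carbon bonds would pay this back only later on the path. From these items the forecaster judged how high the barrier should be.

The forecaster reasoned that C6 and C10 were related by symmetry, so that the two new bonds should come out equal in length. It mistakenly assumed that additions to stable ring partners would reach the saddle point with the new bonds still long, whereas a more stable ring tends to give a later saddle point with shorter new bonds. It guessed a single length for both new bonds. The forecaster concluded that the transition state should be central.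

Now the calculation, and the height of the climb comes first. Energies are given in electronic energy at ωB97M-V/def2-TZVP//B3LYP-D3(BJ)/def2-SVP in the gas phase, unless something else is named, and a barrier is counted from the separated molecules. On the geometries optimised at B3LYP-D3(BJ)/def2-SVP, the saddle point's and those of the minima on both sides, the barrier in electronic energy above the separated molecules in the gas phase comes to 19.0 kcal/mol at B3LYP-D3(BJ)/def2-SVP, 19.1 kcal/mol at M06-2X/6-31G(d), 15.2 kcal/mol at PBE0-D3(BJ)/def2-TZVP, 23.3 kcal/mol at ωB97X-D/def2-TZVP and 22.4 kcal/mol at ωB97M-V/def2-TZVP. The blind forecast of 24.0 kcal/mol for the barrier in electronic energy above the separated molecules at ωB97M-V/def2-TZVP//B3LYP-D3(BJ)/def2-SVP in the gas phase came out 1.6 kcal/mol too high, which counts as a hit. For the overall step there is a reaction energy in electronic energy between the separate, relaxed molecules of the two sides at ωB97M-V/def2-TZVP//B3LYP-D3(BJ)/def2-SVP in the gas phase that comes to 3.0 kcal/mol.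

A synthetic chemist wants to see the geometry next, and the two new bonds are the place to look. The optimised structure has C4-C6 at 1.91 Å at the transition state. The forecast of 2.20 Å for C4-C6 came out 0.29 Å too long. Next to it stands C4-C10 at 1.92 Å; the forecast of 2.20 Å for C4-C10 came out 0.28 Å too long. The closed product has C4-C6 at 1.57 Å at the product end of the path and C4-C10 at 1.57 Å.

Sorting out how far things have moved takes one definition: by bond order is meant the Wiberg bond order in the IAO basis, by charge the IAO charge, at B3LYP-D3(BJ)/def2-SVP. The new bonds carry a bond order of 0.45 for C4-C6 at the transition state and a bond order of 0.45 for C4-C10. Inside the ring the saddle point has a bond order of 1.65 for N9-N3 and a bond order of 1.11 for C6-N9, and the end of partner A has a bond order of 2.42 for C4-N11. Charge moves between the molecules too: partner A has given up 0.23 e of charge at the transition state, and partner B has taken up 0.23 e of charge at the transition state. Along the path the bonds change in one stage, and along the path C4-C6 and C4-C10 change together. C4-C6 stands at 54% of its change in bond order at the transition state, and C4-C10 stands at 53% of its change in bond order. On average the two forming bonds stand at 53% of their change in bond order. Turning to the overall look of the saddle point, the blind forecast that the transition state would be central holds: the saddle point is central.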